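Which bonds have to be made and broken in `CC/[CH:8]=[N+:7](/C)[O-:5].CO/[CH:2]=[CH:1]/C>>CC[C@@H:8]1[N:7](C)[O:5][C@H:2](OC)[C@H:1]1C`? C8-C1 is a new bond, joining the carbon that bears the ethyl group to the alkene carbon that bears the methyl group. O5-C2 is a new bond too, joining the oxygen to the alkene carbon that bears the methoxy group. C8-N7 drops to a single bond, and C1-C2 drops to a single bond. In `CC/[CH:8]=[N+:7](/C)[O-:5]`, N7 carries a formal positive charge and O5 a formal negative charge; the product `CC[C@H:8]1[C@H:1](C)[C@@H:2](OC)[O:5][N:7]1C` has neither. Its ring holds five atoms: C8, N7, O5, C2 and C1.

As drawn, from left to right, this step is a 1,3-dipolar cycloaddition of a nitrone to an alkene.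

Where do the structures come from? The saddle point and the minima on both sides were optimised at B3LYP-D3(BJ)/def2-SVP. The saddle point is endo with respect to the alkene's methyl group (the methoxy group lies exo), and its reacting atoms form a ring of five atoms. Endo and exo go by the alkene's methyl group here, and not by its ether group. Each further level is a single point on those structures.

How high is the barrier at the level of the optimisation, and what is the reaction energy? The setting, unless another is named: electronic energy, B3LYP-D3(BJ)/def2-SVP, the gas phase, with a barrier measured from the separated molecules. The climb to the saddle point comes out as an 8.6 kcal/mol barrier at B3LYP-D3(BJ)/def2-SVP in the gas phase, in electronic energy, above the separated molecules. For the step as a whole, the calculation finds a -32.2 kcal/mol reaction energy at B3LYP-D3(BJ)/def2-SVP in the gas phase, in electronic energy, between the separate, relaxed molecules of the two sides.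

What does B3LYP-D3(BJ)/6-31G(d) give for this saddle point? Its single point yields an 8.8 kcal/mol barrier at B3LYP-D3(BJ)/6-31G(d)//B3LYP-D3(BJ)/def2-SVP in the gas phase, in electronic energy, above the separated molecules. The step as a whole comes to a -33.8 kcal/mol reaction energy at B3LYP-D3(BJ)/6-31G(d)//B3LYP-D3(BJ)/def2-SVP in the gas phase, in electronic energy, between the separate, relaxed molecules of the two sides. Set against B3LYP-D3(BJ)/def2-SVP, B3LYP-D3(BJ)/6-31G(d)//B3LYP-D3(BJ)/def2-SVP moves the barrier, counted from the separated molecules, by 0.2 kcal/mol: the two values count as about the same; both barriers are in electronic energy in the gas phase.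

And ωB97X-D/def2-TZVP, on the same structures? The climb there stands at a 16.3 kcal/mol barrier at ωB97X-D/def2-TZVP//B3LYP-D3(BJ)/def2-SVP in the gas phase, in electronic energy, above the separated molecules. For the step as a whole, this single point yields a -32.2 kcal/mol reaction energy at ωB97X-D/def2-TZVP//B3LYP-D3(BJ)/def2-SVP in the gas phase, in electronic energy, between the separate, relaxed molecules of the two sides. Set against B3LYP-D3(BJ)/def2-SVP, ωB97X-D/def2-TZVP//B3LYP-D3(BJ)/def2-SVP raises the barrier, counted from the separated molecules, by 7.7 kcal/mol; both barriers are in electronic energy in the gas phase.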